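`C[C@H:8]1[CH:2]=[C:5](C(F)F)[CH2:9][N:3]=[N:4]1`

C8-N4 and C9-N3 are the two bonds that have to break in `C[C@H:8]1[CH:2]=[C:5](C(F)F)[CH2:9][N:3]=[N:4]1>>C/[CH:8]=[CH:2]\[C:5](C(F)F)=[CH2:9].[N:3]#[N:4]`, and no two atoms that stand apart on the left are joined on the right.

As drawn, from left to right, this step is a retro-Diels-Alder loss of dinitrogen from a 3,6-dihydropyridazine to a diene.

What is the molecule on the left? The reactant `C[C@H:8]1[CH:2]=[C:5](C(F)F)[CH2:9][N:3]=[N:4]1` is a ring of six atoms, four of them carbon and two of them nitrogen. Going round from C8, the ring runs through C2, C5, C9, N3 and N4 and back to C8. It holds two double bonds, C2-C5 and N3-N4.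

What sits at the reacting atoms? C8 carries a methyl group and one hydrogen, and it is drawn as a stereocentre. C2 carries one hydrogen, C5 a difluoromethyl group, and C9 is a methylene carbon with two hydrogens.

What stands on the right? There are two molecules. The diene `[CH2:9]=[C:5](/[CH:2]=[CH:8]\C)C(F)F` is an open chain in which C8-C2 and C5-C9 are double bonds, linked by C2-C5, now a single bond. The methyl group on C8 and the carbon C5 are drawn on the same side of C8-C2, and C9 is the methylene end of the chain. The second molecule, `[N:3]#[N:4]`, is dinitrogen, with N3 and N4 joined by a triple bond.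

Each reaction energy is taken between the separate, relaxed molecules of the two sides; the geometries come from B3LYP-D3(BJ)/def2-SVP and stay the same at both levels; the comparison is of electronic energies in the gas phase. This step's reaction energy is -27.8 kcal/mol at B3LYP-D3(BJ)/def2-SVP and -33.0 kcal/mol at B3LYP-D3(BJ)/def2-TZVP: the reaction energy shifts by -5.2 kcal/mol. For this class (345 counted steps), shifts run from -6.6 kcal/mol to -5.5 kcal/mol in eight cases of ten, with a median of -6.1 kcal/mol; this step, one of those counted, lies over that span. Given a further step of the class, its reaction energy at B3LYP-D3(BJ)/def2-SVP less 6.1 kcal/mol stands for the one at B3LYP-D3(BJ)/def2-TZVP, allowing 0.6 kcal/mol, that span's farthest reach from its median; that margin is on the change of level alone. Applied to this step, the rule turns -27.8 kcal/mol into -33.9 kcal/mol (less 6.1 kcal/mol), where B3LYP-D3(BJ)/def2-TZVP gives -33.0 kcal/mol, a gap of 0.9 kcal/mol, outside the margin.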